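Bonds to make in `Fc1ccc([C:4]#[N+:2][O-:5])cc1.Br[C:7]#[CH:8]>>Fc1ccc(-[c:4]2[n:2][o:5][cH:8][c:7]2Br)cc1`: C4-C7 and O5-C8. C4 carries the fluorinated benzene ring, C7 carries the bromine, and C8 carries its hydrogen. N2 and O5 are already joined on the left. C4-N2 and C7-C8 are drawn as triple bonds on the left, and on the right both are ring bonds. Reading round the product, the new ring runs C4, N2, O5, C8, C7, so it has five atoms.

As drawn, from left to right, this step is a 1,3-dipolar cycloaddition of a nitrile oxide to an alkyne.

Note to self: the point of this page is what "the barrier" means. How high is this saddle point? Which number do I quote when somebody asks, and how far apart do the quotable numbers sit?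

What follows is electronic energy at ωB97M-V/def2-TZVP on geometries from B3LYP-D3(BJ)/def2-SVP in the gas phase wherever nothing else is named, with each barrier counted from the separated molecules. On that footing, the step has a barrier in electronic energy above the separated molecules at ωB97M-V/def2-TZVP//B3LYP-D3(BJ)/def2-SVP in the gas phase that comes to 15.0 kcal/mol.

Now walk through the kinds of energy, with the same saddle point every time. With the zero-point term included, the step has a barrier in electronic energy with zero-point energy above the separated molecules at ωB97M-V/def2-TZVP//B3LYP-D3(BJ)/def2-SVP in the gas phase that comes to 15.4 kcal/mol. Next stop, the step has a barrier in enthalpy above the separated molecules at ωB97M-V/def2-TZVP//B3LYP-D3(BJ)/def2-SVP in the gas phase that comes to 14.9 kcal/mol. Then on to free energy, where the plain treatment gives a barrier in free energy (harmonic, 1 atm) above the separated molecules at ωB97M-V/def2-TZVP//B3LYP-D3(BJ)/def2-SVP in the gas phase that comes to 25.7 kcal/mol. Handling the low modes differently gives a barrier in free energy (low modes after Grimme, 1 atm) above the separated molecules at ωB97M-V/def2-TZVP//B3LYP-D3(BJ)/def2-SVP in the gas phase that comes to 26.5 kcal/mol.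

The standard state of a free energy for dissolved species is the fixed reference concentration at which every species is taken to be present. With that reference changed, the harmonic route gives a barrier in free energy (harmonic, 1 M) above the separated molecules at ωB97M-V/def2-TZVP//B3LYP-D3(BJ)/def2-SVP in the gas phase that comes to 23.8 kcal/mol. The low-mode route gives a barrier in free energy (low modes after Grimme, 1 M) above the separated molecules at ωB97M-V/def2-TZVP//B3LYP-D3(BJ)/def2-SVP in the gas phase that comes to 24.6 kcal/mol. The same ladder exists at the geometry's own level, where going from electronic energy to free energy (harmonic, 1 M) at B3LYP-D3(BJ)/def2-SVP in the gas phase raises the barrier, counted from the separated molecules, by 8.8 kcal/mol.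

Second axis: keep the geometries, change the level. What does each level give for the bare electronic barrier? On the geometries optimised at B3LYP-D3(BJ)/def2-SVP, the saddle point's and those of the minima on both sides, the barrier in electronic energy above the separated molecules in the gas phase comes to 11.2 kcal/mol at B3LYP-D3(BJ)/def2-SVP, 9.1 kcal/mol at B3LYP-D3(BJ)/6-31G(d), 15.2 kcal/mol at ωB97X-D/def2-SVP and 15.0 kcal/mol at ωB97M-V/def2-TZVP. Taking the geometry's own level as reference, going from B3LYP-D3(BJ)/def2-SVP to B3LYP-D3(BJ)/6-31G(d)//B3LYP-D3(BJ)/def2-SVP, in electronic energy in the gas phase, lowers the barrier, counted from the separated molecules, by 2.1 kcal/mol. Against that same reference, going from B3LYP-D3(BJ)/def2-SVP to ωB97X-D/def2-SVP//B3LYP-D3(BJ)/def2-SVP, in electronic energy in the gas phase, raises the barrier, counted from the separated molecules, by 4.0 kcal/mol.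

Final question for these notes: where does the step lead once it is past the saddle point?

The path shows a -76.8 kcal/mol reaction energy in electronic energy between the minima at the two ends of the path at B3LYP-D3(BJ)/def2-SVP in the gas phase.

The step has a -81.7 kcal/mol reaction energy in electronic energy between the minima at the two ends of the path at ωB97M-V/def2-TZVP//B3LYP-D3(BJ)/def2-SVP in the gas phase.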